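Question: how high is the barrier for the break-up of `Cc1onnc1N` into `CC#CN` and `[N-]=[N+]=O`, and how does the number depend on the level at which it is evaluated?

Answer. With labels the reactant is `C[c:6]1[o:4][n:8][n:7][c:5]1N`. As drawn it is a ring of five atoms: C6, O4, N8, N7 and C5. C6 bears a methyl group and has the ring oxygen O4 as its neighbour. C5 bears an amino group and has the ring nitrogen N7 as its neighbour. O4, N8 and N7 stand in a row between the two carbons. The products keep the two carbons in one molecule and the three heteroatoms in the other, so two ring bonds have to go: C5-N7 breaks and C6-O4 breaks. C6-C5 is drawn as a triple bond in the product that carries the methyl and the amino group. At the saddle point the reacting atoms form a ring of five atoms. The saddle point and the minima on both sides of it were optimised at B3LYP-D3(BJ)/def2-SVP in the gas phase; each of the other levels is a single point on those geometries.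

Three things are open. What does the dispersion term do to the barrier? What does the change to the second functional with its own basis set do to it? And how high is the barrier at each level?

A word on convention comes before any energy: unless something else is named, an energy here is an electronic energy at B3LYP-D3(BJ)/def2-SVP in the gas phase, and a barrier is counted from the minimum at the reactant end of the path.

As for the dispersion term, at B3LYP-D3(BJ)/def2-SVP, in electronic energy, the D3(BJ) dispersion term moves the barrier, counted from the minimum at the reactant end of the path, by 0.0 kcal/mol, which counts as about the same.

For the other level, in electronic energy in the gas phase, the change from B3LYP-D3(BJ)/def2-SVP to M06-2X/def2-TZVP//B3LYP-D3(BJ)/def2-SVP raises the barrier, counted from the minimum at the reactant end of the path, by 6.8 kcal/mol.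

Now the barriers themselves: the barrier in electronic energy above the minimum at the reactant end of the path in the gas phase, always with the saddle point and the minima on both sides as optimised at B3LYP-D3(BJ)/def2-SVP, comes to 69.4 kcal/mol at B3LYP-D3(BJ)/def2-SVP, 69.4 kcal/mol at B3LYP/def2-SVP and 76.1 kcal/mol at M06-2X/def2-TZVP.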